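`C1CC1[N+:3](=[CH2:4])[O-:2].Clc1cccc([C:1]#[N:5])c1`

A cyclopropyl group sits on N3 of the nitrone `C1CC1[N+:3](=[CH2:4])[O-:2]`, and C4, doubly bonded to N3, is a methylene end carrying two hydrogens. O2 is the third atom of that unit: it is bonded to N3 alone and bears a formal negative charge, while N3 bears a formal positive one. The second reactant is the nitrile `Clc1cccc([C:1]#[N:5])c1`, a benzene ring with a chlorine and the cyano group meta to each other. C1 of the cyano group is bonded to that ring, and N5 is its terminal atom, with C1 as its only neighbour. The step as drawn is `C1CC1[N+:3](=[CH2:4])[O-:2].Clc1cccc([C:1]#[N:5])c1>>Clc1cccc([C:1]2=[N:5][CH2:4][N:3](C3CC3)[O:2]2)c1`. The step drawn here, read from left to right, is a 1,3-dipolar cycloaddition of a nitrone to a nitrile.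

The product, `Clc1cccc([C:1]2=[N:5][CH2:4][N:3](C3CC3)[O:2]2)c1`, is one neutral molecule built around a five-membered ring of C1, N5, C4, N3 and O2. Two bonds form: C4-N5 joins the methylene carbon to the nitrile nitrogen, and O2-C1 joins the nitrone oxygen to the nitrile carbon. No bond breaks as drawn. C4-N3 drops to a single bond, and C4 is a ring methylene carbon with two heavy-atom neighbours. N5-C1, a triple bond in the nitrile, is a double bond in the product, the one double bond of the new ring. The formal charges on N3 and O2 are gone from the drawing of the product, where the chlorophenyl ring stands on a ring carbon and the cyclopropyl group on a ring nitrogen.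

Reaction energies are differences between the separate, relaxed molecules of the two sides; the geometries come from B3LYP-D3(BJ)/def2-SVP and stay the same at both levels; the energies are electronic, in the gas phase. This step's reaction energy reads -24.3 kcal/mol at B3LYP/def2-SVP and -29.3 kcal/mol at B3LYP-D3(BJ)/def2-SVP: the reaction energy shifts by -5.0 kcal/mol. Over 67 counted steps of this class, the median shift is -5.8 kcal/mol, with eight of ten between -6.9 kcal/mol and -4.8 kcal/mol; this step is among those counted and lies inside that span. With a further step of this class in hand, take 5.8 kcal/mol off its reaction energy at B3LYP/def2-SVP to estimate the one at B3LYP-D3(BJ)/def2-SVP, with a margin of 1.1 kcal/mol (how far that span reaches from its median); it is the shift's spread that the margin measures: how near either level comes to the true value is another matter. For this step the rule yields -24.3 kcal/mol less 5.8 kcal/mol, that is -30.1 kcal/mol; at B3LYP-D3(BJ)/def2-SVP the calculation gives -29.3 kcal/mol; the difference, 0.8 kcal/mol, is inside the margin.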